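`CN(C)C(=O)c1ccc[c:7]([N:8]=[N+:5]=[N-:2])[n:1]1`

Two groups flank the ring nitrogen N1 of the pyridine reactant, an azide group on C7 and a dimethylamide group on the ring carbon at the other side of N1: `CN(C)C(=O)c1ccc[c:7]([N:8]=[N+:5]=[N-:2])[n:1]1>>CN(C)C(=O)c1ccc[c:7]2[n:8][n:5][n:2][n:1]12`. The step drawn here, read from left to right, is an azide-tetrazole ring closure. The six-membered ring of the reactant holds five carbons and N1. C7 bears the azide chain through N8, and the chain runs on through N5 to the terminal N2. As drawn, N5 carries a formal positive charge and N2 a formal negative charge, and the chain has a double bond on each side of N5. The three ring carbons between C7 and the amide-bearing carbon each carry one hydrogen. The dimethylamide group is attached through its carbonyl carbon, and its nitrogen bears two methyl groups. N1 has two ring neighbours in the reactant, C7 and the amide-bearing carbon, and carries no substituent. N2 stands at the end of a chain of three nitrogens attached to C7, and C7 is a neighbour of N1, so a bond between N2 and N1 closes a ring of five atoms: C7, N8, N5, N2 and N1. That bond, N1-N2, is the one bond that forms. No drawn bond breaks and no atom leaves, so reactant and product are isomers. The product has a new five-membered ring of four nitrogens and C7, fused to the six-membered ring, and the two rings share C7 and N1. N1 now bears three ring bonds, and the drawing shows no formal charges. Counted from the reactant at its lowest located minimum: electronic energies, gas phase, geometries from B3LYP-D3(BJ)/def2-SVP throughout. 21.1 kcal/mol at B3LYP-D3(BJ)/def2-SVP, 20.4 kcal/mol at B3LYP-D3(BJ)/def2-TZVP: this step's barrier moves by -0.7 kcal/mol between the two. Of its class 355 steps are computed alike: for them that move has a median of -0.1 kcal/mol, and eight of ten lie between -0.5 kcal/mol and +0.7 kcal/mol: this step lies under the lower end of that span. The class's median move, -0.1 kcal/mol, is small: what counts on a next step of this class computed alike is the allowance: the barrier at B3LYP-D3(BJ)/def2-SVP with the median added came within 0.8 kcal/mol of the barrier at B3LYP-D3(BJ)/def2-TZVP in eight of ten or more of these steps. Tried on this step: 21.0 kcal/mol expected, 20.4 kcal/mol found at B3LYP-D3(BJ)/def2-TZVP: off by 0.6 kcal/mol, inside the allowance.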